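Start with the drawing on the board: `CO[B:5](OC)[CH2:2][C:7]#[CH:1].FC[CH:3]=[O:8]>>CO[B:5](OC)[O:8][C@@H:3](CF)[CH:1]=[C:7]=[CH2:2]`. What sits on the reacting atoms? Boron B5 carries two methoxy groups and the methylene carbon C2. That carbon is joined to the alkyne carbon C7, and C1 is the terminal alkyne carbon with its hydrogen. In the other molecule, the carbonyl carbon C3 bears a hydrogen and a fluoromethyl group, and O8 is its carbonyl oxygen.

As drawn, from left to right, this step is a propargylboration of an aldehyde, in which the far end of the triple bond takes the carbonyl carbon over a ring of six.

Now read the changes off the two sides. C1-C3 forms, B5-O8 forms and C2-B5 breaks. C7-C2 rises to a double bond, the triple bond C1-C7 drops to a double bond, and O8-C3 drops to a single bond.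

What would you estimate from the structures alone? The forecaster pictured one closed, well organised arrangement that builds little charge. It reasoned that the methoxy groups temper the Lewis acidity of boron and push the barrier up somewhat. The fluoromethyl group should make C3 more electrophilic and bring the barrier down a little. For the overall energy, the forecaster reasoned that the carbonyl pi bond and the carbon-boron bond are traded for a strong boron-oxygen bond and a new carbon-carbon sigma bond. That exchange should release a great deal of energy, as in allyl transfers. Turning the alkyne into an allene should trim the gain somewhat.

So how high is the barrier?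

The level is ωB97M-V/def2-TZVP//B3LYP-D3(BJ)/def2-SVP in the gas phase and the energies are given in electronic energy, unless something else is named; a barrier is counted from the separated molecules. The calculation gives a barrier of 6.5 kcal/mol in electronic energy above the separated molecules at ωB97M-V/def2-TZVP//B3LYP-D3(BJ)/def2-SVP in the gas phase. The blind forecast of 17.0 kcal/mol for the barrier in electronic energy above the separated molecules at ωB97M-V/def2-TZVP//B3LYP-D3(BJ)/def2-SVP in the gas phase lies 10.5 kcal/mol over the calculated value.

But which barrier do you mean? Zero-point energy is the vibrational energy that a molecule keeps even in its lowest vibrational state. With that term included, you get a barrier of 8.0 kcal/mol in electronic energy with zero-point energy above the separated molecules at ωB97M-V/def2-TZVP//B3LYP-D3(BJ)/def2-SVP in the gas phase. Enthalpy brings a barrier of 6.8 kcal/mol in enthalpy above the separated molecules at ωB97M-V/def2-TZVP//B3LYP-D3(BJ)/def2-SVP in the gas phase. Free energy comes next, and the harmonic treatment gives a barrier of 22.8 kcal/mol in free energy (harmonic, 1 atm) above the separated molecules at ωB97M-V/def2-TZVP//B3LYP-D3(BJ)/def2-SVP in the gas phase. Treat the low modes after Grimme and you have a barrier of 22.4 kcal/mol in free energy (low modes after Grimme, 1 atm) above the separated molecules at ωB97M-V/def2-TZVP//B3LYP-D3(BJ)/def2-SVP in the gas phase. What about the standard state? The harmonic treatment gives a barrier of 20.9 kcal/mol in free energy (harmonic, 1 M) above the separated molecules at ωB97M-V/def2-TZVP//B3LYP-D3(BJ)/def2-SVP in the gas phase. The low modes after Grimme give a barrier of 20.5 kcal/mol in free energy (low modes after Grimme, 1 M) above the separated molecules at ωB97M-V/def2-TZVP//B3LYP-D3(BJ)/def2-SVP in the gas phase.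

And where does the step lead? The path shows a reaction energy of -37.8 kcal/mol in electronic energy between the minima at the two ends of the path at ωB97M-V/def2-TZVP//B3LYP-D3(BJ)/def2-SVP in the gas phase. You also find a reaction energy of -40.4 kcal/mol in electronic energy between the minima at the two ends of the path at B3LYP-D3(BJ)/def2-SVP in the gas phase. The step has a reaction energy of -46.9 kcal/mol in electronic energy between the separate, relaxed molecules of the two sides at ωB97M-V/def2-TZVP//B3LYP-D3(BJ)/def2-SVP in the gas phase. The blind forecast of -22.0 kcal/mol for the reaction energy in electronic energy between the separate, relaxed molecules of the two sides at ωB97M-V/def2-TZVP//B3LYP-D3(BJ)/def2-SVP in the gas phase lies 24.9 kcal/mol over the calculated value.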